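As drawn, `C1CC(/[CH:6]=[O+:4]\[O-:7])C1` carries a cyclobutyl ring and one hydrogen on C6, which is doubly bonded to the positively charged O4; O4 in turn holds the negatively charged terminal O7. Its partner `[O:3]=[CH2:9]` has nothing but two hydrogens on C9. In the product `C1CC([C@H:6]2[O:3][CH2:9][O:7][O:4]2)C1` these atoms make up a five-membered ring of three oxygens and two carbons. To reach it, C6-O3 forms and O7-C9 forms, while C6-O4 drops to a single bond and O3-C9 drops to a single bond.

The forecaster reasoned that the negatively charged end of one molecule would meet the carbonyl carbon of the other while the carbonyl oxygen would meet the carbon beside the positive oxygen. It reasoned that the charged partner should be high in energy and that the aldehyde should offer no obstacle. The forecaster thought the cyclobutyl group would shield the terminal oxygen somewhat, so a small positive barrier was expected. For the reaction energy the forecaster argued that exchanging a charged peroxide and a carbonyl double bond for two single bonds should release a great deal of energy.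

A convention is needed at this point: unless something else is named, an energy here is an electronic energy at ωB97M-V/def2-TZVP on geometries from B3LYP-D3(BJ)/def2-SVP in the gas phase, and a barrier is counted from the separated molecules. The saddle point then stands at a -8.7 kcal/mol barrier in electronic energy above the separated molecules at ωB97M-V/def2-TZVP//B3LYP-D3(BJ)/def2-SVP in the gas phase. On the height of the saddle, the blind forecast of 4.0 kcal/mol for the barrier in electronic energy above the separated molecules at ωB97M-V/def2-TZVP//B3LYP-D3(BJ)/def2-SVP in the gas phase was 12.7 kcal/mol too high. For the balance between the two sides the computed value is a -56.5 kcal/mol reaction energy in electronic energy between the separate, relaxed molecules of the two sides at ωB97M-V/def2-TZVP//B3LYP-D3(BJ)/def2-SVP in the gas phase. The blind forecast of -50.0 kcal/mol for the reaction energy in electronic energy between the separate, relaxed molecules of the two sides at ωB97M-V/def2-TZVP//B3LYP-D3(BJ)/def2-SVP in the gas phase was 6.5 kcal/mol too high.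

The same saddle point can be quoted in further kinds of energy. With the vibrational ground state included, going from electronic energy to electronic energy with zero-point energy at B3LYP-D3(BJ)/def2-SVP in the gas phase raises the barrier, counted from the separated molecules, by 2.7 kcal/mol. The enthalpy of activation is the difference in enthalpy between the saddle point and the starting molecules, thermal contributions included. Here the calculation finds a -7.1 kcal/mol barrier in enthalpy above the separated molecules at ωB97M-V/def2-TZVP//B3LYP-D3(BJ)/def2-SVP in the gas phase. The free energy comes next: going from electronic energy to free energy (harmonic, 1 atm) at B3LYP-D3(BJ)/def2-SVP in the gas phase raises the barrier, counted from the separated molecules, by 13.8 kcal/mol. This leaves a 5.1 kcal/mol barrier in free energy (harmonic, 1 atm) above the separated molecules at ωB97M-V/def2-TZVP//B3LYP-D3(BJ)/def2-SVP in the gas phase. Treating the low modes differently yields a 5.3 kcal/mol barrier in free energy (low modes after Grimme, 1 atm) above the separated molecules at ωB97M-V/def2-TZVP//B3LYP-D3(BJ)/def2-SVP in the gas phase. Changing the standard state as well gives a 3.4 kcal/mol barrier in free energy (low modes after Grimme, 1 M) above the separated molecules at ωB97M-V/def2-TZVP//B3LYP-D3(BJ)/def2-SVP in the gas phase.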